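`CC(C)/[CH:4]=[S+:2]/[O-:6].CC(=O)OCC[C:5]#[CH:8]>>CC(=O)OCC[C:5]1=[CH:8][C@H:4](C(C)C)[S:2][O:6]1`

`CC(C)/[CH:4]=[S+:2]/[O-:6].c1ccc(C[C:5]#[CH:8])nc1>>CC(C)[C@H:4]1[S:2][O:6][C:5](Cc2ccccn2)=[CH:8]1`

One class holds both reactions shown: taken from left to right as drawn, either one is a 1,3-dipolar cycloaddition of a sulfine (a thiocarbonyl oxide) to an alkyne.

Both reactions share the sulfine on the left-hand side: C4 carries an isopropyl group and a hydrogen and is double-bonded to S2, S2 bears a positive formal charge, and O6 bears a negative one. The partner on that side also has a common core: C5 and C8 are joined by a triple bond, C8 carries a hydrogen, and C5 carries a methylene carbon. In the acetoxymethyl member, this methylene carbon bears an acetoxymethyl group; in the 2-pyridyl member, it bears a 2-pyridyl ring, attached through the ring carbon next to the nitrogen. The right-hand side of each reaction is a single molecule containing a ring of five atoms: C5, C8, C4, S2 and O6. Two bonds form, C4-C8 and O6-C5. C4-S2 drops to a single bond, while C8-C5, a triple bond on the left-hand side, is a double bond on the right-hand side. The drawn product carries no formal charges. The one group that differs is the acetoxymethyl group or the 2-pyridyl ring. On both sides of each reaction, it stands one methylene carbon away from C5, which is an alkyne carbon on the left-hand side and the ring carbon bonded to O6 on the right-hand side.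

Two reaction energies within 1.0 kcal/mol of each other are too close to call; otherwise the more negative one is named as the lower; one definition serves both members: right-hand side less left-hand side, taken between the separate, relaxed molecules of the two sides; in the solvent model no structure is relaxed again: reactants and products stand as optimised in the gas phase; neither the kind of energy nor the level changes: each number is an electronic reaction energy at B3LYP-D3(BJ)/def2-SVP.

In the gas phase the reaction energy of the acetoxymethyl member is -69.9 kcal/mol and that of the 2-pyridyl member -68.4 kcal/mol; the two differ by 1.5 kcal/mol, with the acetoxymethyl member the lower.

For the reaction energy in a conductor-like polarizable continuum model of acetonitrile the calculation returns -64.5 kcal/mol for the acetoxymethyl member and -63.1 kcal/mol for the 2-pyridyl member; the two differ by 1.4 kcal/mol, with the acetoxymethyl member the lower.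

Subtracting the acetoxymethyl member's reaction energy from the 2-pyridyl member's gives the energy of a formal exchange: the 2-pyridyl member's reaction forwards, the acetoxymethyl member's backwards.

The shifts from the gas phase to the conductor-like model of acetonitrile are +5.4 kcal/mol (the acetoxymethyl member) and +5.3 kcal/mol (the 2-pyridyl member); the difference reads +1.5 kcal/mol in the gas phase and +1.4 kcal/mol in the conductor-like model of acetonitrile and so changes by 0.1 kcal/mol.

For this class the count runs over 566 pairs, which draw on 461 reactions: 0.5 kcal/mol is the median size of a difference's change, 4.7 kcal/mol that of a reaction energy's shift; in eight pairs out of ten the change is 1.0 kcal/mol or less; 435 pairs can be ranked in the gas phase, and in the conductor-like model of acetonitrile the ranking is unchanged in 411, reversed in 1 and lost, as too close, in 23; that count includes this pair.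

If the pair is a new one of this class, take the difference as it stands in the gas phase and use that value in the conductor-like model of acetonitrile: eight pairs out of ten stay within 1.0 kcal/mol; in 411 of the 435 ranked pairs the lower member stays the same; the 0.5 kcal/mol of a difference compares with 4.7 kcal/mol for a reaction energy on its own: at least double; the 1.0 kcal/mol reflects how the differences scatter, not how accurate the continuum model is.

In this pair the difference changes by 0.1 kcal/mol, within the rule's 1.0 kcal/mol; in the gas phase as in the conductor-like model of acetonitrile, the lower reaction energy belongs to the acetoxymethyl member.

How often such an estimate holds was counted on some computed cases of the class; for further cases it may hold less often.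

Oxidised sulfur needs a larger basis than def2-SVP. The gas-phase reaction energies are better taken from ωB97M-V/def2-TZVP, which on the same geometries gives -55.2 kcal/mol for the acetoxymethyl member and -54.7 kcal/mol for the 2-pyridyl member. By those values the two reaction energies are too close to rank. In acetonitrile, by the same solvent shifts as above, they become -49.8 kcal/mol for the acetoxymethyl member and -49.4 kcal/mol for the 2-pyridyl member, so there the two reaction energies are too close to rank.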